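In `CC(=O)O[C:3]1=[CH:7][C:9](=O)[C@H:8]1C#N>>CC(=O)O/[C:3]([CH:7]=[C:9]=O)=[CH:8]/C#N`, no bond has to be made, and the one bond to be broken is C9-C8. As drawn, from left to right, this step is an electrocyclic ring opening of a cyclobutenone to a vinylketene. The reactant is built on a four-membered carbocycle, whose atoms run C3, C7, C9, C8 around the ring. The one double bond inside the ring joins C3 and C7, and C9 is the ketone carbon, with its oxygen outside the ring. C3 bears the acetoxy group through the ester oxygen, and C7 bears one hydrogen. C8 is the saturated ring carbon: it bears one hydrogen and the cyano group, is joined by single bonds to C3 and C9, and is a stereocentre with its configuration drawn. In the step, C9-C8 breaks, and this is the only bond that is lost outright; the ring opens there. C7-C3 drops to a single bond. C3-C8 rises to a double bond. C9-C7 rises to a double bond. The step forms a bond between no two atoms that were apart in the reactant. The acetoxy group, the cyano group and the ketone oxygen stay on the carbons that bore them, and the atoms of the acetyl part and of the nitrile take part in none of the changes. What is new in the open chain of `CC(=O)O/[C:3]([CH:7]=[C:9]=O)=[CH:8]/C#N` is a ketene unit, in which C9 bears the oxygen and a double bond to C7, and an alkene between C3 and C8, drawn with the cyano group on C8 trans to the acetoxy oxygen on C3. The stereocentre at C8 is gone. In this class one molecule passes through the saddle point; level, geometries and harmonic frequencies: B3LYP-D3(BJ)/def2-SVP, gas phase; both barriers count from the minimum at the reactant end of the path. Zero-point energy is what a molecule's vibrations keep at absolute zero; a barrier takes in its change from starting point to saddle point. In electronic energy 18.9 kcal/mol, with zero-point energy 17.5 kcal/mol: this reaction's correction comes to -1.4 kcal/mol. In the 96 reactions counted for this class the median correction is -1.6 kcal/mol, four in five from -1.8 kcal/mol to -1.4 kcal/mol. What to try on a further reaction of the class: take off 1.6 kcal/mol, allow a margin of 0.2 kcal/mol; at least four cases in five stayed inside that. What the median correction gives here, 17.3 kcal/mol, misses the computed 17.5 kcal/mol by 0.2 kcal/mol: inside the margin.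

How often such an estimate holds was counted on some computed cases of the class; for further cases it may hold less often.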